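`CC(C)(C)[CH:9]=[N+:6]=[N-:4].c1coc([C:1]#[CH:7])c1`

Five atoms, C9, N6, N4, C7 and C1, make up the ring in which the bonds change in the reaction `CC(C)(C)[CH:9]=[N+:6]=[N-:4].c1coc([C:1]#[CH:7])c1>>CC(C)(C)[C@@H:9]1[N:6]=[N:4][CH:7]=[C:1]1c1ccco1`. The diazo compound `CC(C)(C)[CH:9]=[N+:6]=[N-:4]` has a chain of three atoms: C9, which carries the tert-butyl group and one hydrogen, then N6, with the formal positive charge, then N4, with the formal negative charge. The alkyne `c1coc([C:1]#[CH:7])c1` has the triple bond C1-C7; C1 carries the furan ring and C7 carries one hydrogen. Each end of the chain meets one end of the triple bond: C9 is joined to C1 and N4 is joined to C7, so a ring closes. Both of these bonds are new, and the two ends of the chain stay linked through N6. In the product `CC(C)(C)[C@@H:9]1[N:6]=[N:4][CH:7]=[C:1]1c1ccco1`, the tert-butyl group stands on C9 and the furan ring on C1. Around that ring, C9 is bonded to N6, N6 to N4, N4 to C7, C7 to C1 and C1 to C9. C9-N6 drops to a single bond, and C1-C7 is drawn triple in the alkyne and double in the product.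

The step drawn here, read from left to right, is a 1,3-dipolar cycloaddition of a diazo compound to an alkyne.

For all that comes next, energies are given in electronic energy at B3LYP-D3(BJ)/def2-SVP in the gas phase and a barrier is counted from the complex of the two partners, unless something else is named, and the charges are IAO charges and the bond orders are of Wiberg's kind, in the IAO basis. Where on the path does the transition state lie? The transition state comes at 34% of the stretch of the path in which the bonds change. What separates C9 from C1 and N4 from C7 at that place? The point at 34% of the stretch of the path in which the bonds change has an electronic energy at B3LYP-D3(BJ)/def2-SVP in the gas phase of 15.1 kcal/mol above the complex of the two partners, with 2.31 Å for C9-C1 (bond order 0.28), 2.25 Å for N4-C7 (0.28). How high is the climb to the transition state? The calculation finds a barrier that comes to 15.1 kcal/mol above the complex of the two partners, in electronic energy at B3LYP-D3(BJ)/def2-SVP in the gas phase. Next to it stands a barrier that comes to 16.8 kcal/mol above the complex of the two partners, in electronic energy at ωB97M-V/def2-TZVP//B3LYP-D3(BJ)/def2-SVP in the gas phase. How far have the two forming bonds come at the transition state? Early or late is judged here by the bond orders: on average the two forming bonds have come 26% of their way at the transition state (early under 40%, late over 60%), which makes it early; the place on the way, in per cent of the stretch, is a second measure. Along the path the bonds change in one stage.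

Beyond the transition state, the bonds to look at are again C9-C1 and N4-C7. The point at 96% of the stretch of the path in which the bonds change has an electronic energy at B3LYP-D3(BJ)/def2-SVP in the gas phase of 37.7 kcal/mol below the complex of the two partners, with 1.61 Å for C9-C1 (bond order 0.95), 1.54 Å for N4-C7 (1.02). The path goes on beyond the point at 96% of that stretch: the energy there is still 14.4 kcal/mol above the minimum at the product end of the path. The step comes out with a reaction energy that comes to -52.1 kcal/mol between the minima at the two ends of the path, in electronic energy at B3LYP-D3(BJ)/def2-SVP in the gas phase.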